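`C[S@@:7]([CH2:2][C:4](N1CCCC1)=[CH2:3])=[O:1]`

Here are the bonds you have to make and break: C3-O1 has to form and C2-S7 has to break, and the step as drawn is `C[S@@:7]([CH2:2][C:4](N1CCCC1)=[CH2:3])=[O:1]>>C[S:7][O:1][CH2:3][C:4](N1CCCC1)=[CH2:2]`. What else changes in the drawing? Look at the reactant. C2 is the methylene carbon bonded to S7 and to C4, C4 carries the ring nitrogen, and C3 is the methylene end doubly bonded to C4. Now look at the product. O1 sits on C3 and stays bonded to S7, which keeps its methyl group. So C4-C2 rises to a double bond, C3-C4 drops to a single bond, and S7-O1 drops to a single bond.

As drawn, from left to right, this step is a [2,3]-sigmatropic rearrangement of an allylic sulfoxide or selenoxide (the Mislow-Evans type).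

At the saddle point the reacting atoms form a ring of five atoms. That saddle point and the minima on both sides were optimised at B3LYP-D3(BJ)/def2-SVP, and each other level here is a single point on those structures. So what is open? How high is the barrier at each level, and where does the product lie at each one? For this case, unless something else is named, barriers are counted from the reactant at its lowest located minimum and given in electronic energy, in the gas phase, at B3LYP-D3(BJ)/def2-SVP.

Take the shifts, beginning with the change of basis set alone. What does it do, with the functional kept? With B3LYP-D3(BJ)/def2-SVP as the reference, B3LYP-D3(BJ)/def2-TZVP//B3LYP-D3(BJ)/def2-SVP gives a barrier, counted from the reactant at its lowest located minimum, that is 6.5 kcal/mol higher, in electronic energy in the gas phase. And what of the level that differs in functional as well as in basis set? With B3LYP-D3(BJ)/def2-SVP as the reference, PBE0-D3(BJ)/def2-TZVP//B3LYP-D3(BJ)/def2-SVP gives a barrier, counted from the reactant at its lowest located minimum, that is 10.5 kcal/mol higher, in electronic energy in the gas phase.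

Now you can see the barriers themselves, side by side: one set of structures, the saddle point and the minima on both sides as optimised at B3LYP-D3(BJ)/def2-SVP, gives a barrier in electronic energy above the reactant at its lowest located minimum in the gas phase of 17.3 kcal/mol at B3LYP-D3(BJ)/def2-SVP, 23.8 kcal/mol at B3LYP-D3(BJ)/def2-TZVP and 27.8 kcal/mol at PBE0-D3(BJ)/def2-TZVP.

Turn to the two ends of the step. Where does the product lie against the reactant? On the level of the optimised structures, you have a reaction energy that comes to -10.7 kcal/mol between the reactant and the product, each at its lowest located minimum, in electronic energy at B3LYP-D3(BJ)/def2-SVP in the gas phase. Keep the functional, change the basis set, and the calculation gives a reaction energy that comes to 2.0 kcal/mol between the reactant and the product, each at its lowest located minimum, in electronic energy at B3LYP-D3(BJ)/def2-TZVP//B3LYP-D3(BJ)/def2-SVP in the gas phase. The remaining level brings a reaction energy that comes to 3.4 kcal/mol between the reactant and the product, each at its lowest located minimum, in electronic energy at PBE0-D3(BJ)/def2-TZVP//B3LYP-D3(BJ)/def2-SVP in the gas phase.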